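`C/[CH:7]=[N+:9](/C)[O-:6].NC(=O)[CH:3]=[CH2:5]>>C[C@@H:7]1[N:9](C)[O:6][CH2:5][C@@H:3]1C(N)=O`

`C=C/[CH:7]=[N+:9](/C)[O-:6].NC(=O)[CH:3]=[CH2:5]>>C=C[C@H:7]1[N:9](C)[O:6][CH2:5][C@H:3]1C(N)=O`

Read from left to right, both reactions drawn here are of one class: each is a 1,3-dipolar cycloaddition of a nitrone to an alkene.

Both reactions share the same alkene partner and the same three-atom unit of the nitrone. The alkene carries a carbamoyl group on C3, and its other end, C5, is an unsubstituted methylene. In the nitrone, C7 is double-bonded to N9, N9 bears a formal positive charge and a methyl group, and O6, singly bonded to N9, bears a formal negative charge. Two bonds form in both members, C7-C3 and O6-C5, and these close the ring. C7-N9 drops to a single bond, and C3-C5 drops to a single bond. The one changed group stands on C7: a methyl group in the methyl member, a vinyl group in the vinyl member. C7 is itself a reacting atom, one end of the new bond C7-C3, and it also carries a hydrogen. The double bond of the vinyl group lies outside the reacting atoms and is drawn intact in the product of the vinyl member. Each product is an isoxazolidine, a five-membered ring running N9, O6, C5, C3, C7, with a neutral N9 bearing its methyl group, the carbamoyl group on C3 and the changed group on C7.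

One set of geometries, from B3LYP-D3(BJ)/def2-SVP, serves both levels; two barriers that lie 1.0 kcal/mol or less apart count as too close to call; the numbers compared are electronic energies in the gas phase; for either member a barrier is the height above the separated molecules. The members are compared by their exo transition states, and the endo ones are left out.

At B3LYP/def2-SVP the calculation gives 16.5 kcal/mol for the methyl member and 18.9 kcal/mol for the vinyl member; the methyl member's is the lower by 2.4 kcal/mol.

The barriers at B3LYP-D3(BJ)/def2-SVP are 7.4 kcal/mol for the methyl member and 9.0 kcal/mol for the vinyl member; the gap is 1.6 kcal/mol, and the lower barrier is the methyl member's.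

The change from B3LYP/def2-SVP to B3LYP-D3(BJ)/def2-SVP moves the methyl member's barrier by -9.1 kcal/mol and the vinyl member's by -9.9 kcal/mol; with its sign, as the vinyl member's barrier less the methyl member's, the gap reads +2.4 kcal/mol and then +1.6 kcal/mol: a move of 0.8 kcal/mol.

For the 161 pairs counted in this class, which 208 reactions make up, by size, the median move is 8.5 kcal/mol for a barrier and 0.6 kcal/mol for a gap, and eight gaps of ten move by 1.1 kcal/mol or less; among the 95 pairs with a called gap at B3LYP/def2-SVP the order is the same at B3LYP-D3(BJ)/def2-SVP for 84, the other way round for none and too close to call for 11; this pair is among those counted.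

Should a further pair of this class come up, the gap at B3LYP-D3(BJ)/def2-SVP is usually found within 1.1 kcal/mol of the gap at B3LYP/def2-SVP; a barrier by itself moves by 8.5 kcal/mol in the median, at least twice as far as a gap (0.6 kcal/mol); these numbers leave aside how near either level comes to the truth.

Here the gap moves by 0.8 kcal/mol, which is within the allowance of 1.1 kcal/mol; the pair's order holds: the methyl member has the lower barrier at B3LYP/def2-SVP and at B3LYP-D3(BJ)/def2-SVP.

How often such an estimate holds was counted on some computed cases of the class; for further cases it may hold less often.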